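Two bonds are at stake in `CO[B:7](OC)[CH2:5][C:1](c1cccc(C(F)(F)F)c1)=[O:4]>>CO[B:7](OC)[O:4][C:1](c1cccc(C(F)(F)F)c1)=[CH2:5]`: B7-O4 forms and B7-C5 breaks. As drawn, from left to right, this step is a 1,3-shift of boron from carbon to oxygen in an alpha-boryl ketone.

On the left, boron B7 carries two methoxy groups and is bonded to the methylene carbon C5, which is joined to the carbonyl carbon C1. C1 also bears an aromatic ring with a trifluoromethyl group in the meta position. On the right, the same boron is bonded to three oxygen atoms, one of them O4, and C5 has become the methylene end of an enol ether-like unit. Reading the two drawings side by side, C5-C1 rises to a double bond and C1-O4 drops to a single bond. The aromatic ring and the methoxy groups stay as they are drawn.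

The saddle point and the minima on both sides of it were optimised at B3LYP-D3(BJ)/def2-SVP. The other two levels discussed here enter as single points on those structures. How high is the barrier at each level, and how far do the numbers lie apart for this one saddle point? What follows is electronic energy at B3LYP-D3(BJ)/def2-SVP in the gas phase wherever nothing else is named, with each barrier counted from the minimum at the reactant end of the path.

For the passage from the carbon-bound boron to the saddle point, the calculation finds a 30.0 kcal/mol barrier in electronic energy above the minimum at the reactant end of the path at B3LYP-D3(BJ)/def2-SVP in the gas phase. The first single point gives a 27.2 kcal/mol barrier in electronic energy above the minimum at the reactant end of the path at PBE0-D3(BJ)/def2-SVP//B3LYP-D3(BJ)/def2-SVP in the gas phase. The second single point, on the same structures, yields a 29.6 kcal/mol barrier in electronic energy above the minimum at the reactant end of the path at ωB97X-D/def2-SVP//B3LYP-D3(BJ)/def2-SVP in the gas phase.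

How do the two ends of the path stand to each other at these levels? The step from left to right has a reaction energy in electronic energy between the minima at the two ends of the path at B3LYP-D3(BJ)/def2-SVP in the gas phase that comes to -9.0 kcal/mol. The first single point supplies a reaction energy in electronic energy between the minima at the two ends of the path at PBE0-D3(BJ)/def2-SVP//B3LYP-D3(BJ)/def2-SVP in the gas phase that comes to -7.5 kcal/mol. The second supplies a reaction energy in electronic energy between the minima at the two ends of the path at ωB97X-D/def2-SVP//B3LYP-D3(BJ)/def2-SVP in the gas phase that comes to -7.2 kcal/mol.

That leaves the distance between each single-point barrier and the barrier at the level of the geometry, taken in the same order. Set against B3LYP-D3(BJ)/def2-SVP, PBE0-D3(BJ)/def2-SVP//B3LYP-D3(BJ)/def2-SVP lowers the barrier, counted from the minimum at the reactant end of the path, by 2.8 kcal/mol, both in electronic energy in the gas phase. For the remaining level, set against B3LYP-D3(BJ)/def2-SVP, ωB97X-D/def2-SVP//B3LYP-D3(BJ)/def2-SVP moves the barrier, counted from the minimum at the reactant end of the path, by 0.4 kcal/mol, which counts as about the same, both in electronic energy in the gas phase.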